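Take the groups around the reacting atoms, class, and read them off this drawing: `CCC(=O)[N-:6][N+:3](C)=[CH2:5].CS[C:8]#[C:4]C>>CCC(=O)[N:6]1[N:3](C)[CH2:5][C:8](SC)=[C:4]1C`. As drawn, from left to right, this step is a 1,3-dipolar cycloaddition of an azomethine imine to an alkyne. What do you see in the azomethine imine, `[CH2:5]=[N+:3](C)[N-:6]C(=O)CC`? N6 carries the negative formal charge and a propanoyl group, whose carbonyl carbon is bonded directly to N6. Beside it stands N3, with the positive formal charge and a methyl group, and N3 is double-bonded to C5, a methylene end. And the alkyne, `C[C:4]#[C:8]SC`? C8 bears a methylthio group through its sulfur, C4 bears a methyl group, and C8-C4 is the triple bond between them. Which atoms meet? Two bonds form: C5-C8 joins the methylene end to the sulfur-bearing carbon, and N6-C4 joins the acylated nitrogen to the methyl-bearing carbon. C5-N3 drops to a single bond, and C8-C4 is a double bond in the product, `CCC(=O)[N:6]1[C:4](C)=[C:8](SC)[CH2:5][N:3]1C`. There you have a five-membered ring of N6, N3, C5, C8 and C4, and neither nitrogen carries a formal charge. As its zero a barrier has the separated molecules; every structure stays as optimised in the gas phase; a solvent model changes the energy alone; every barrier here is an electronic energy at B3LYP-D3(BJ)/def2-SVP. From the gas phase to a conductor-like polarizable continuum model of acetonitrile this step's barrier goes from 6.9 kcal/mol to 9.4 kcal/mol: a change of +2.5 kcal/mol. With 187 steps of this class counted, eight of ten shifts lie from +1.7 kcal/mol to +5.7 kcal/mol, around a median of +3.1 kcal/mol; this step belongs to those counted and lies within that span. Where a further step of this class comes in, add 3.1 kcal/mol to the value in the gas phase, and the result estimates that step's barrier in the conductor-like model of acetonitrile; that estimate has a margin of 2.6 kcal/mol (so far does the span reach from its median); the margin takes up the spread of the shift: how near a continuum model comes to a real solvent is another matter; more than half of the median shift is margin here (2.6 kcal/mol of 3.1 kcal/mol): the direction carries to a further step, the size much less so. Taking this step as the case, 6.9 kcal/mol plus 3.1 kcal/mol is 10.0 kcal/mol, while the conductor-like model of acetonitrile gives 9.4 kcal/mol, and that leaves 0.6 kcal/mol, inside the margin; had nothing been added, 2.5 kcal/mol would lie between the two.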